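`[H]/N=C(/N)[N+:3](O)([O-:7])[CH3:9]`

Two bonds carry this reaction: C9-O7 forms and C9-N3 breaks. C9 is a methyl carbon. In the reactant it is bonded to N3, a nitrogen with a formal positive charge that also holds a hydroxyl group, the oxide oxygen O7 with its formal negative charge, and one further group. In the product C9 is bonded to O7, N3 and O7 are bonded as they were, and both formal charges are gone. N3 and O7 are neighbours, so the methyl group changes hands between two atoms that are bonded to each other. One molecule stands on each side. For the carbamimidoyl member the whole change reads `[H]/N=C(/N)[N+:3](O)([O-:7])[CH3:9]>>[H]/N=C(/N)[N:3](O)[O:7][CH3:9]`.

What differs from member to member is the fourth group on N3. It is bonded directly to one of the reacting atoms, next to the bond that breaks. The order taken is carbamimidoyl, methyl, tert-butyl, isopropyl, vinyl. The reactants are `[H]/N=C(/N)[N+:3]([CH3:9])([O-:7])O`, `C[N+:3]([CH3:9])([O-:7])O`, `CC(C)(C)[N+:3]([CH3:9])([O-:7])O`, `CC(C)[N+:3]([CH3:9])([O-:7])O` and `C=C[N+:3]([CH3:9])([O-:7])O`. As drawn, they fall into two groups. In the methyl, tert-butyl and isopropyl members the atom bonded to N3 is a saturated carbon, which bears three hydrogens, three methyl groups, or two methyl groups and one hydrogen. In the carbamimidoyl and vinyl members the atom bonded to N3 is a carbon with a double bond: to an imine nitrogen, with an amino group beside it, in the one, and to a methylene carbon in the other. The methyl member has two methyl groups on N3, and C9 is one of them.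

How high is the barrier for handing a methyl group from nitrogen to the oxygen next door, and what does the group on N3 do to it? A word on the numbers: energies are given in electronic energy at B3LYP-D3/TZVP in the gas phase, unless something else is named, and a barrier is counted from the reactant as the data set optimised it on its own. The energies are the RGD1 data set's own, at B3LYP-D3/TZVP; the set assigned each saddle point to its reaction with a trained classifier and reports no path followed from any of them at a DFT level; bond orders and charges are ours, at B3LYP-D3(BJ)/def2-SVP on the data set's geometries.

The two kinds of group meet in one pair of neighbours: the barrier in electronic energy at B3LYP-D3/TZVP in the gas phase (above the reactant as the data set optimised it on its own) for the carbamimidoyl member, 63.9 kcal/mol, is lower than that for the methyl member, 66.5 kcal/mol. Among the saturated groups the count of methyl branches on the carbon at N3 is what changes. For the unbranched and the threefold branched group, the barrier in electronic energy at B3LYP-D3/TZVP in the gas phase (above the reactant as the data set optimised it on its own) for the methyl member, 66.5 kcal/mol, and that for the tert-butyl member, 65.8 kcal/mol, are about the same. With one branch taken off, the barrier in electronic energy at B3LYP-D3/TZVP in the gas phase (above the reactant as the data set optimised it on its own) for the isopropyl member, 67.0 kcal/mol, is higher than that for the tert-butyl member, 65.8 kcal/mol. Next comes the other group with a double bond at N3: the barrier in electronic energy at B3LYP-D3/TZVP in the gas phase (above the reactant as the data set optimised it on its own) for the vinyl member, 62.7 kcal/mol, is lower than that for the isopropyl member, 67.0 kcal/mol. Over all five, the calculation leaves a range of 4.3 kcal/mol between the smallest and the largest value of the barrier in electronic energy at B3LYP-D3/TZVP in the gas phase (above the reactant as the data set optimised it on its own) in the series.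

What does the saddle point look like, and does it change with the group? At that point C9 sits between the atom it is bonded to in the reactant and the atom it is bonded to in the product, and both distances can be read. The optimised structure has C9-O7 at 1.94 Å and C9-N3 at 1.85 Å at the transition state of the carbamimidoyl member. For comparison there is C9-O7 at 1.91 Å and C9-N3 at 1.84 Å at the transition state of the methyl member. The branched alkyl groups show C9-O7 at 1.91 Å and C9-N3 at 1.85 Å at the transition state of the tert-butyl member and C9-O7 at 1.91 Å and C9-N3 at 1.85 Å at the transition state of the isopropyl member. The last structure has C9-O7 at 1.93 Å and C9-N3 at 1.85 Å at the transition state of the vinyl member.

Lengths are one measure; bond orders are another, and here bond orders are Wiberg bond orders in the IAO basis, at B3LYP-D3(BJ)/def2-SVP on the data set's geometries. How far have the two bonds changed at the saddle point? In the carbamimidoyl case the two forming and breaking bonds have made 43% of their change in bond order on average at the transition state of the carbamimidoyl member, and in the vinyl case the two forming and breaking bonds have made 44% of their change in bond order on average at the transition state of the vinyl member. On where the saddle point stands between the two sides, the transition state is central in all five members. How evenly do the two bonds share the change? The computed bond orders give a synchronicity of 0.80 at the transition state of the carbamimidoyl member and a synchronicity of 0.81 at the transition state of the vinyl member. For the saturated groups they give a synchronicity of 0.85 at the transition state of the methyl member, a synchronicity of 0.85 at the transition state of the tert-butyl member and a synchronicity of 0.85 at the transition state of the isopropyl member.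

That leaves the two sides of the equation themselves. The product keeps every atom of the reactant and trades a nitrogen-carbon bond for an oxygen-carbon bond, with the formal charges removed. What does that trade come to in energy for each group on N3? The carbamimidoyl product `[H]/N=C(/N)N(O)OC` comes with a reaction energy of -3.3 kcal/mol in electronic energy at B3LYP-D3/TZVP in the gas phase (between the molecules of the two sides, each as the data set optimised it on its own) for the carbamimidoyl member. The calculation finds a reaction energy of -2.7 kcal/mol in electronic energy at B3LYP-D3/TZVP in the gas phase (between the molecules of the two sides, each as the data set optimised it on its own) for the methyl member. Beside it stands a reaction energy of -2.3 kcal/mol in electronic energy at B3LYP-D3/TZVP in the gas phase (between the molecules of the two sides, each as the data set optimised it on its own) for the tert-butyl member. Next is a reaction energy of -1.6 kcal/mol in electronic energy at B3LYP-D3/TZVP in the gas phase (between the molecules of the two sides, each as the data set optimised it on its own) for the isopropyl member. The fifth value is a reaction energy of -5.0 kcal/mol in electronic energy at B3LYP-D3/TZVP in the gas phase (between the molecules of the two sides, each as the data set optimised it on its own) for the vinyl member. Does the reaction energy go along with the barrier here? Among the five members, in every pair that differs in both, the lower barrier in electronic energy at B3LYP-D3/TZVP in the gas phase goes with the lower reaction energy; in three further pairs the barrier differs though the reaction energy does not.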